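The question is which bonds change, and how high the barrier stands, in the step `O=[C:4]=[CH:6]F.CCOC[CH:3]=[O:8]>>CCOC[C@@H:3]1[C@H:6](F)[C:4](=O)[O:8]1`. C6-C3 forms and C4-O8 forms, so two new bonds are made. No bond breaks as drawn. C6-C4 drops to a single bond and C3-O8 drops to a single bond.

The ketene `O=[C:4]=[CH:6]F` has C4 as its central carbon, double-bonded to C6 on one side and to an unlabelled oxygen on the other. C6 carries the fluorine and one hydrogen. The aldehyde `CCOC[CH:3]=[O:8]` has C3 double-bonded to O8, and C3 also carries one hydrogen and the ethoxymethyl chain. That chain holds an ether oxygen, and no bond within it changes.

Now read the product `CCOC[C@@H:3]1[C@H:6](F)[C:4](=O)[O:8]1` atom by atom. C3 keeps its hydrogen and its chain and has C6 and O8 as its ring neighbours, which makes four neighbours. C6 keeps its fluorine and its hydrogen and is joined to C3 and C4, again four neighbours. C4 keeps the unlabelled oxygen as a carbonyl oxygen and is joined to C6 and O8, which makes three neighbours. O8, a terminal carbonyl oxygen in the aldehyde, is the ring oxygen here, bonded to C3 and C4. The product is a four-membered lactone: its ring runs C3, C6, C4, O8 and back to C3. C3 and C6 are stereocentres in the drawn product, each with its configuration given. The product holds every atom of both partners, so the step is an addition and nothing leaves. All these changes belong to one step, with one saddle point between the complex of the two partners and the product.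

How high does that saddle point stand? Energies are electronic, at B3LYP-D3(BJ)/def2-SVP; the barrier is counted from the complex of the two partners; each number in a solvent rests on single points at the gas-phase geometries and is set against the gas phase; 0.5 kcal/mol or less counts as about the same. For this step the calculation finds a barrier of 13.9 kcal/mol in the gas phase. C6 and C3 are the two carbons that meet in this step. For acetonitrile, the conductor-like model lowers the barrier by 0.5 kcal/mol; SMD lowers it by 1.0 kcal/mol: the first counts as about the same as in the gas phase. For toluene, the conductor-like model lowers the barrier by 0.3 kcal/mol; SMD lowers it by 0.6 kcal/mol: the first counts as about the same as in the gas phase. Acetonitrile and toluene leave the barrier about where the other does, 0.2 kcal/mol apart, both in the conductor-like model. O8 is the one atom of the aldehyde that ends up bonded to the central carbon of the ketene. The charges are IAO charges. The labelled atoms are C3, the aldehyde carbon, O8, the aldehyde oxygen, C4, the central ketene carbon, and C6, the carbon bearing the fluorine; at them C6-C3 forms, C4-O8 forms, C6-C4 drops to a single bond and C3-O8 drops to a single bond. At the transition state the labelled atoms bear about as much charge, signs aside, as at the reactant end of the path. Take 100 steps computed alike whose labelled atoms bear about as much charge, signs aside, at the transition state: acetonitrile in the conductor-like model lowers the barrier in 51 of them, leaves it about the same in 33 and raises it in 16; this step is among the 33 with about the same barrier; in SMD acetonitrile lowers this step's barrier.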